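`C/[N:3]=[N+:1](\C)[N-:6]c1ccccc1.CO[C:4]#[CH:9]`

How far along its path does the saddle point of the step below lie, and where does that place the step among others of its class? The ring in which the bonds change holds five atoms at the saddle point, N3, N1, N6, C9 and C4, in the step `C/[N:3]=[N+:1](\C)[N-:6]c1ccccc1.CO[C:4]#[CH:9]>>CO[C:4]1=[CH:9][N:6](c2ccccc2)[N:1](C)[N:3]1C`. The step drawn here, read from left to right, is a 1,3-dipolar cycloaddition of an azimine to an alkyne.

The azimine `C/[N:3]=[N+:1](\C)[N-:6]c1ccccc1` is an open chain of three nitrogen atoms with N1 in the middle. As drawn, N3 is joined to N1 by a double bond and N1 to N6 by a single bond; N1 carries the positive formal charge and N6 the negative one. Each atom of the chain bears a group: a methyl group on N3, another methyl group on N1 and a phenyl group on N6. The alkyne `CO[C:4]#[CH:9]` has its triple bond between C4 and C9. C4 bears a methoxy group, attached through its oxygen atom, and C9 bears one hydrogen atom.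

The two ends of the chain differ, and so do the two ends of the alkyne; the step as drawn pairs N3 with C4 and N6 with C9. N1, in the middle of the chain, takes no new bond. Two bonds form: N3-C4 joins the methyl-bearing end of the chain to the methoxy-bearing carbon, and N6-C9 joins the phenyl-bearing end to the carbon that carries the hydrogen atom. No bond breaks as drawn. N3-N1 drops to a single bond, and C4-C9 drops from a triple to a double bond. The drawing shows N1-N6 as a single bond on both sides of the arrow.

The product `CO[C:4]1=[CH:9][N:6](c2ccccc2)[N:1](C)[N:3]1C` is a ring of five atoms as drawn, with three nitrogen atoms in a row and the two carbon atoms of the alkyne joined by a double bond. It carries no formal charges. In it, C4 still bears the methoxy group and C9 its hydrogen atom, N6 bears the phenyl group, and N1 and N3 each bear a methyl group.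

Counted from the complex of the two partners, the energies are electronic, at B3LYP-D3(BJ)/def2-SVP in the gas phase; how far a bond has come is measured by the share made of its change in Wiberg bond order from end to end of the path. 21.4 kcal/mol is the barrier, -55.6 kcal/mol the reaction energy. The saddle point in numbers: N3-C4 2.03 Å (bond order 0.38) and N6-C9 2.26 Å (bond order 0.29). On the mean the two forming bonds have come 32% of their way at the saddle point; the 158 steps of its class computed alike show a median of 30%, eight of ten between 28% and 32%: this step lies at the upper edge of that span, within a point of its end. Cut in two at their median reaction energy, -51.5 kcal/mol, these steps stand so: the more downhill half has its saddle points at a median of 29%, the other half at 30%: within a point of each other: in this class the two halves do not part; this step is of the more downhill half. Three classes, computed alike and ordered by their median reaction energies, each with that median and, behind it, the median of how far the bonds have come at its saddle points: this step's own class, 158 steps: -51.5 kcal/mol, 30%; 165 steps of the kind a hetero-Diels-Alder reaction of a heterodiene with an alkene: -29.0 kcal/mol, 35%; 67 steps of the kind a [1,7]-sigmatropic hydrogen shift: -3.7 kcal/mol, 49%. In this step's class the bonds have come within 2 points of the class's median in eight of ten or more of the steps: so much to allow for on a next step of the class.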